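The bonds I have to make in `[CH:6]#[N+:4][NH-:5].O=[N+]([O-])c1cccc(C[C:9]#[CH:2])c1>>O=[N+]([O-])c1cccc(C[c:9]2[cH:6][n:4][nH:5][cH:2]2)c1` are C6-C9 and N5-C2. On the left stands a three-atom piece, `[CH:6]#[N+:4][NH-:5]`: C6 is the terminal carbon, triple-bonded to N4, which carries the formal positive charge, and N5 carries a hydrogen and the formal negative charge. Beside it stands the alkyne `[CH:2]#[C:9]Cc1cccc([N+](=O)[O-])c1`: C2 is the terminal carbon, C9 is the inner carbon of the triple bond, and a methylene links C9 to a benzene ring with a nitro group. So C6 has to find C9, and N5 has to find C2. On the right, the atoms C6, N4, N5, C2 and C9 make up a five-membered ring, and the methylene and its benzene ring stay on C9. C9-C2 and C6-N4, each a triple bond on the left, are both ring bonds on the right.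

As drawn, from left to right, this step is a 1,3-dipolar cycloaddition of a nitrile imine to an alkyne.

A drawing hands me no barrier. A barrier reaches me as a number at some level, and I want to see how far that number differs from level to level. The saddle point and the minima on both sides were optimised at B3LYP-D3(BJ)/def2-SVP, and at that saddle point the reacting atoms form a ring of five atoms. Every other level here is a single point on those geometries. What does going to each of them do to the barrier? How high is the barrier at each? And what does the whole step come to at each? The setting, unless another is named: electronic energy, B3LYP-D3(BJ)/def2-SVP, the gas phase, with a barrier measured from the separated molecules.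

Start with B3LYP/6-31G(d), which brings a different basis set. From B3LYP-D3(BJ)/def2-SVP to B3LYP/6-31G(d)//B3LYP-D3(BJ)/def2-SVP the barrier, counted from the separated molecules, rises by 4.8 kcal/mol (this shift includes the effect of dropping the dispersion correction); both barriers are in electronic energy in the gas phase. Next is PBE0-D3(BJ)/def2-SVP, a different functional on the basis set of the geometry's own level. From B3LYP-D3(BJ)/def2-SVP to PBE0-D3(BJ)/def2-SVP//B3LYP-D3(BJ)/def2-SVP the barrier, counted from the separated molecules, moves by 0.8 kcal/mol: the two values count as about the same; both barriers are in electronic energy in the gas phase. Then comes ωB97X-D/def2-SVP, on that same basis set. From B3LYP-D3(BJ)/def2-SVP to ωB97X-D/def2-SVP//B3LYP-D3(BJ)/def2-SVP the barrier, counted from the separated molecules, rises by 2.7 kcal/mol; both barriers are in electronic energy in the gas phase.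

Now the barriers themselves, in that same order of levels, with the geometry's own level at the head. One set of structures, the saddle point and the minima on both sides as optimised at B3LYP-D3(BJ)/def2-SVP, gives a barrier in electronic energy above the separated molecules in the gas phase of 4.8 kcal/mol at B3LYP-D3(BJ)/def2-SVP, 9.6 kcal/mol at B3LYP/6-31G(d), 4.0 kcal/mol at PBE0-D3(BJ)/def2-SVP and 7.5 kcal/mol at ωB97X-D/def2-SVP.

Now the other end of the path, the finished ring `O=[N+]([O-])c1cccc(C[c:9]2[cH:6][n:4][nH:5][cH:2]2)c1`, with its new C6-C9 and N5-C2 bonds. What does the whole step come to? The calculation puts it at a reaction energy of -110.3 kcal/mol at B3LYP-D3(BJ)/def2-SVP in the gas phase, in electronic energy, between the separate, relaxed molecules of the two sides. Next in the same order stands a reaction energy of -105.8 kcal/mol at B3LYP/6-31G(d)//B3LYP-D3(BJ)/def2-SVP in the gas phase, in electronic energy, between the separate, relaxed molecules of the two sides. Then comes a reaction energy of -121.6 kcal/mol at PBE0-D3(BJ)/def2-SVP//B3LYP-D3(BJ)/def2-SVP in the gas phase, in electronic energy, between the separate, relaxed molecules of the two sides. The last of the four is a reaction energy of -119.0 kcal/mol at ωB97X-D/def2-SVP//B3LYP-D3(BJ)/def2-SVP in the gas phase, in electronic energy, between the separate, relaxed molecules of the two sides. Outside that comparison, ωB97M-V/def2-TZVP, which benchmarks usually find more accurate, gives this step a reaction energy of -111.1 kcal/mol on the same geometries.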